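Bonds to track in `c1cc([C:5]#[N+:10][CH-:2][C:4]2=[C:3]([CH3:6])CCC2)co1>>c1cc(/[CH:5]=[N:10]/[CH:2]=[C:4]2/CCC[C:3]2=[CH2:6])co1`: H6-C5 and H6-C6. As drawn, from left to right, this step is a [1,6] shift of hydrogen from a methyl group, cis to the dipole on the far carbon of the vinyl group, to the nitrile carbon of a C-vinyl nitrile ylide, giving a 2-azatriene. H6 passes from C6 to C5: H6-C5 forms and H6-C6 breaks. In the reactant, C5 carries a furan ring, joined at a carbon with no bond to the ring oxygen, and has a triple bond to N10, which bears a formal plus charge. N10 has a single bond to C2, a carbon with one hydrogen and a formal minus charge. C2 is attached to C4, and C4 has a double bond to C3. Both belong to a five-membered carbocycle, closed by three methylene carbons. C6 is the methyl carbon on C3. In the product, C5 holds the former H6 and the furan ring and has a double bond to N10, and both formal charges are gone. C4-C2 rises to a double bond. C3-C4 drops to a single bond. C6-C3 rises to a double bond, which makes C6 a methylene end outside the ring.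

The structures are the gas-phase ones throughout, and a solvent model is laid on them in single-point calculations; as its zero a barrier has the reactant at its lowest located minimum; one level serves throughout, B3LYP-D3(BJ)/def2-SVP, and the energies are electronic. This step's barrier is 14.0 kcal/mol in the gas phase and 14.5 kcal/mol in a conductor-like polarizable continuum model of toluene, a shift of +0.5 kcal/mol with the change of medium. Taking the 166 counted steps of the class together, the median shift of the barrier is +0.6 kcal/mol; eight of ten lie between +0.4 kcal/mol and +0.8 kcal/mol; this step, itself counted, lies within that span. If a further step of this class is in question, the estimate of the barrier in the conductor-like model of toluene is the value in the gas phase plus 0.6 kcal/mol; the margin on that is 0.2 kcal/mol (so far does the span reach from its median); what the margin covers is the shift's spread among the counted steps, not a model's error. Taking this step as the case, 14.0 kcal/mol plus 0.6 kcal/mol is 14.6 kcal/mol, beside 14.5 kcal/mol computed in the conductor-like model of toluene; the two lie 0.1 kcal/mol apart, inside the margin; with nothing added the gap would be 0.5 kcal/mol.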